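Which bonds have to be made and broken in `CC(=O)OC[C:8]1(COC(C)=O)[N:4]=[N:3][CH2:9][S:7]1>>CC(=O)OC[C-:8](COC(C)=O)[S+:7]=[CH2:9].[N:4]#[N:3]`, and what stands on each side of this step?

The step drawn here, read from left to right, is a loss of dinitrogen from a 2,5-dihydro-1,3,4-thiadiazole to a reactive thiocarbonyl ylide, which goes on to a thiirane in the Barton-Kellogg olefination.

Two bonds have to be broken, C9-N3 and N4-C8, and both belong to the ring of the reactant. No two atoms that stand apart on the left become joined on the right, and the new bonding lies in bonds that are already there. C9-S7 rises to a double bond. N3-N4, drawn double on the left, is drawn triple on the right.

The left side is a single neutral molecule, built on a five-membered ring of one sulfur, two nitrogen and two carbon atoms. The nitrogen pair forms an azo unit within that ring. C8 is the ring carbon that bears two side arms, each a methylene group whose oxygen carries an acetyl group. C9 is the other ring carbon, a methylene with two hydrogens.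

The right side holds two molecules. One is dinitrogen, made of N3 and N4 alone. The other is an open chain, with S7 placed between C8 and C9. C9 is now a terminal methylene end, doubly bonded to S7. The drawing puts a formal positive charge on S7 and a formal negative charge on C8, and the two arms stand on that negative carbon.

The two reaction energies told here are taken between the separate, relaxed molecules of the two sides, as the product side's energy less the reactant side's; the class is one in which one molecule becomes two; energies, geometries and harmonic frequencies alike come from B3LYP-D3(BJ)/def2-SVP, gas phase.

This step's reaction energy is 10.6 kcal/mol in electronic energy and 5.8 kcal/mol with zero-point energy: a correction of -4.8 kcal/mol.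

Every vibration keeps some energy even at absolute zero, its zero-point energy, and the correction is the change of that energy; where one molecule splits, some of its vibrations turn into translation and rotation of the two parts, which takes from the product side's zero-point energy.

Over 8,900 computed steps of every class in which one molecule becomes two (up to 27 non-hydrogen atoms), the corrections have -3.7 kcal/mol as their median, and four in five of them lie from -5.0 kcal/mol to -2.4 kcal/mol; for a step whose class is not counted, that gives the rule by the count of molecules: electronic reaction energy less 3.7 kcal/mol, margin 1.3 kcal/mol.

-4.5 kcal/mol is the median correction of 36 counted steps of this one class; four in five of them lie from -5.0 kcal/mol to -4.2 kcal/mol; the step told here stands inside that range.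

The class's own rule puts the reaction energy with zero-point energy of a further step of the class at its electronic reaction energy less 4.5 kcal/mol, margin 0.5 kcal/mol (how far that range reaches from its median: at least four in five of the counted steps stay within that margin); such a margin covers the correction alone and says nothing of how accurate either reaction energy is.

For this step the count of molecules alone leads to 6.9 kcal/mol, the calculation to 5.8 kcal/mol: a gap of 1.1 kcal/mol, inside the count's margin of 1.3 kcal/mol.

By the class's rule the estimate is 10.6 kcal/mol less 4.5 kcal/mol, or 6.1 kcal/mol: a gap of 0.3 kcal/mol to the computed 5.8 kcal/mol, inside that rule's margin of 0.5 kcal/mol; of the two the class's rule lands nearer. B3LYP-D3(BJ)/def2-SVP puts this step's electronic reaction energy too high: on the same geometries ωB97M-V/def2-TZVP gives +5.5 kcal/mol.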